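`C1CCC([C@@H:2]2[N:6]=[CH:3][CH2:5]2)C1`

Student: When this four-membered ring with the carbon-nitrogen double bond opens, what actually happens to its bonds?

Tutor: Four bonds are at stake, C5-C2, C5-C3, N6-C2 and C3-N6, and you can find all of them in the labelled reaction: `C1CCC([C@@H:2]2[N:6]=[CH:3][CH2:5]2)C1>>C1CCC(/[CH:2]=[N:6]/[CH:3]=[CH2:5])C1`. C5-C2 breaks, and it is the one bond that goes. C5-C3 rises to a double bond. N6-C2 rises to a double bond. C3-N6 drops to a single bond. Nothing forms between atoms that were apart in the drawing: every other change is one of bond order on a link that is already there.

The step drawn here, read from left to right, is a four-electron ring opening of a 1-azetine.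

Now read the two ends slowly. The reactant, `[CH:3]1=[N:6][C@@H:2](C2CCCC2)[CH2:5]1`, has a four-membered ring with a five-membered carbon ring attached to it. The cyclopentyl group stands on C2, which carries one hydrogen and lies between N6 and C5. C3 also lies between N6 and C5 and carries one hydrogen, while C5 is the methylene of the ring. In the product, `[CH2:5]=[CH:3]/[N:6]=[CH:2]/C1CCCC1`, the same atoms form an open chain, C2, N6, C3, C5, with the cyclopentyl group still on C2 and C5 as a methylene end. The double bonds stand at N6-C2 and C5-C3, with the single bond C3-N6 between them.

For the numbers we need two conventions. Throughout, energies are given in electronic energy at B3LYP-D3(BJ)/def2-SVP in the gas phase, unless something else is named, and a barrier is counted from the minimum at the reactant end of the path. Likewise, the charges are IAO charges and the bond orders are of Wiberg's kind, in the IAO basis.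

How high is the barrier for this step? The calculated climb comes out as a barrier of 30.0 kcal/mol in electronic energy above the minimum at the reactant end of the path at B3LYP-D3(BJ)/def2-SVP in the gas phase. Beside it stands a barrier of 32.7 kcal/mol in electronic energy above the minimum at the reactant end of the path at ωB97M-V/def2-TZVP//B3LYP-D3(BJ)/def2-SVP in the gas phase.

Where does the transition state lie? The transition state lies at 39% of the stretch of the path in which the bonds change, and judged by how far the bond changes have come, the transition state is central.

Then C5-C2, the one bond that breaks: at what point of that stretch has it come to the middle of its change? C5-C2 reaches half of its change at 43% of the stretch of the path in which the bonds change.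

Stay with C5-C2 as you walk on along the path: 51% into the stretch of the path in which the bonds change, the electronic energy at B3LYP-D3(BJ)/def2-SVP in the gas phase stands at 27.6 kcal/mol above the minimum at the reactant end of the path; C5-C2 is 2.21 Å long (bond order 0.40). C5 and C2 are the atoms to watch once more: 99% into that stretch the energy stands at 6.8 kcal/mol; C5-C2 is 2.57 Å long (bond order 0.12). At 99% of that stretch the path is not yet at its end: the energy there lies 17.5 kcal/mol above the minimum at the product end of the path. The calculation gives a reaction energy of -10.7 kcal/mol in electronic energy between the minima at the two ends of the path at B3LYP-D3(BJ)/def2-SVP in the gas phase.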